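Take the ring of atoms in which the bonds change, and take it from the reaction as drawn: `Clc1ccc([CH:4]=[N+:7]=[N-:9])cc1.C/[CH:8]=[CH:2]\C=O>>C[C@@H:8]1[C@@H:4](c2ccc(Cl)cc2)[N:7]=[N:9][C@@H:2]1C=O`. At the saddle point C4, N7, N9, C2 and C8 make up a ring of five atoms. The diazo carbon C4 carries the chlorophenyl ring, and N9 is the end nitrogen of the diazo group. In the other molecule C8 carries the methyl group and C2 carries the aldehyde group.

As drawn, from left to right, this step is a 1,3-dipolar cycloaddition of a diazo compound to an alkene.

Reading across the arrow, C4-C8 forms and N9-C2 forms, so two new bonds close the ring. C4-N7 drops to a single bond, and C8-C2 drops to a single bond. The saddle point is s-cis: the carbonyl group on C2 has its oxygen on the same side of its bond to C2 as the double bond C8-C2.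

The saddle point and the minima on both sides were optimised at B3LYP-D3(BJ)/def2-SVP, and each of the other levels here is a single point on those geometries. Two questions stay open. What does a change of level do to the barrier of this one step? And how high is that barrier at each level?

Unless something else is named, barriers are counted from the separated molecules and given in electronic energy, in the gas phase, at B3LYP-D3(BJ)/def2-SVP.

The first single point keeps the method of the geometry and takes another basis set: with B3LYP-D3(BJ)/def2-SVP as the reference, B3LYP-D3(BJ)/def2-TZVP//B3LYP-D3(BJ)/def2-SVP gives a barrier, counted from the separated molecules, that is 1.8 kcal/mol higher, in electronic energy in the gas phase. The second takes a new method and a new basis set at once: with B3LYP-D3(BJ)/def2-SVP as the reference, M06-2X/6-31G(d)//B3LYP-D3(BJ)/def2-SVP gives a barrier, counted from the separated molecules, that is 1.4 kcal/mol higher, in electronic energy in the gas phase. The third again takes a new method and a new basis set: with B3LYP-D3(BJ)/def2-SVP as the reference, ωB97M-V/def2-TZVP//B3LYP-D3(BJ)/def2-SVP gives a barrier, counted from the separated molecules, that is 2.7 kcal/mol higher, in electronic energy in the gas phase. The fourth keeps the basis set of the third and takes another method: with B3LYP-D3(BJ)/def2-SVP as the reference, ωB97X-D/def2-TZVP//B3LYP-D3(BJ)/def2-SVP gives a barrier, counted from the separated molecules, that is 4.7 kcal/mol higher, in electronic energy in the gas phase.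

Now the heights themselves, in the same order of levels. Keeping the structures of the saddle point and of the minima on both sides as B3LYP-D3(BJ)/def2-SVP gave them, the barrier in electronic energy above the separated molecules in the gas phase is 8.5 kcal/mol at B3LYP-D3(BJ)/def2-SVP, 10.3 kcal/mol at B3LYP-D3(BJ)/def2-TZVP, 9.9 kcal/mol at M06-2X/6-31G(d), 11.2 kcal/mol at ωB97M-V/def2-TZVP and 13.2 kcal/mol at ωB97X-D/def2-TZVP.

The path ends at the product `C[C@@H]1[C@@H](c2ccc(Cl)cc2)N=N[C@@H]1C=O`. How much energy lies between it and the starting molecules? The calculation comes to a reaction energy of -22.9 kcal/mol between the separate, relaxed molecules of the two sides, in electronic energy at B3LYP-D3(BJ)/def2-SVP in the gas phase. The first single point gives a reaction energy of -19.2 kcal/mol between the separate, relaxed molecules of the two sides, in electronic energy at B3LYP-D3(BJ)/def2-TZVP//B3LYP-D3(BJ)/def2-SVP in the gas phase. The second gives a reaction energy of -33.8 kcal/mol between the separate, relaxed molecules of the two sides, in electronic energy at M06-2X/6-31G(d)//B3LYP-D3(BJ)/def2-SVP in the gas phase. The third gives a reaction energy of -31.6 kcal/mol between the separate, relaxed molecules of the two sides, in electronic energy at ωB97M-V/def2-TZVP//B3LYP-D3(BJ)/def2-SVP in the gas phase, and the fourth gives a reaction energy of -28.1 kcal/mol between the separate, relaxed molecules of the two sides, in electronic energy at ωB97X-D/def2-TZVP//B3LYP-D3(BJ)/def2-SVP in the gas phase.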